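`[H]/N=[CH:7]/[CH:4]=[C:3](O)O`

Note to self, structures first: C3 carries two hydroxyl groups, C7 carries the imine nitrogen and H7, and C4 between them carries one hydrogen: `[H]/N=[CH:7]/[CH:4]=[C:3](O)O>>N=[C:7]=[CH:4][CH:3](O)O`. The steps of one class all share one pattern of changing bonds between the same elements; in this step a carbon-hydrogen bond forms, a carbon-hydrogen bond breaks, a carbon-carbon single bond becomes a double bond and a carbon-carbon double bond becomes a single bond; the members are steps that start from one molecule, taken from a public data set and computed anew. In the steps of one class the same bonds change and the same ones share an atom; the members have at most 8 non-hydrogen atoms.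

The reactant is one open chain, nitrogen, C7, C4, C3, with no ring and no formal charge anywhere. It has an imine double bond between the nitrogen and C7 and a carbon-carbon double bond between C4 and C3, and the single bond C4-C7 joins the two. The nitrogen bears one hydrogen of its own. This is one molecule reorganising, with no partner. H7 is the atom that moves: C7-H7 breaks and C3-H7 forms in the same step, and the two carbons that exchange it are both bonded to C4. C4-C7 rises to a double bond and C3-C4 drops to a single bond. At the saddle point the reacting atoms C3, C4, C7 and H7 form a ring of four atoms. New in the product: C7 stands between two double bonds, one to the nitrogen and one to C4, and C3 is a saturated carbon bearing the former H7 beside its hydroxyl groups.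

Geometries from B3LYP-D3(BJ)/def2-SVP; on them electronic energies in the gas phase, barriers from the minimum at the reactant end of the path. At B3LYP-D3(BJ)/def2-SVP this step's barrier is 71.5 kcal/mol, at ωB97M-V/def2-TZVP 73.6 kcal/mol: a move by +2.1 kcal/mol. For that change the class's median is +2.6 kcal/mol over 194 steps computed alike; eight of ten lie between +1.6 kcal/mol and +4.5 kcal/mol; this step lies inside that span. For a next step computed alike expect the barrier at ωB97M-V/def2-TZVP within 1.9 kcal/mol of its barrier at B3LYP-D3(BJ)/def2-SVP plus the class's median: eight of ten or more of the counted steps lay inside. Left as it stands, this step's 71.5 kcal/mol at B3LYP-D3(BJ)/def2-SVP lies 2.1 kcal/mol from its barrier at ωB97M-V/def2-TZVP; once the median is added the distance is 0.5 kcal/mol (the sum: 74.1 kcal/mol): within the allowance. The 194 steps counted include this step.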